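`[H]/N=C(/C)[O:3][CH:4]1C[CH2:7]1`

Student: If a paper quotes a barrier for this step, how much does the number depend on the level it was taken at?

Tutor: Start with the bonds. C4-H4 breaks, C4-C7 breaks, and C7-H4 forms. The whole change is `[H]/N=C(/C)[O:3][CH:4]1C[CH2:7]1>>[H]/N=C(/C)[O+:3]=[C-:4]C[CH3:7]`. In the reactant `[H]/N=C(/C)[O:3][CH:4]1C[CH2:7]1`, C4 is a ring carbon of a cyclopropyl group; it carries O3 and the hydrogen H4, and it is joined directly to the methylene carbon C7. In the product `[H]/N=C(/C)[O+:3]=[C-:4]C[CH3:7]` the three-membered carbon ring is open. The former H4 now sits on C7, which has become the methyl end of a chain, and C4 has kept only O3 and one carbon neighbour. The drawing gives C4 a formal negative charge and O3 a formal positive charge, and O3-C4 rises to a double bond. At the saddle point the reacting atoms C4, C7 and H4 form a ring of three atoms: the hydrogen passes from one carbon to its direct neighbour while the bond between these two carbons opens.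

The saddle point and the minima on both sides of it were optimised at B3LYP-D3(BJ)/def2-SVP in the gas phase; the other levels are single points on those structures. How high is the climb, and what happens to it when the dispersion term is taken away, or when this level is exchanged for M06-2X/def2-TZVP?

A word on conventions comes before any energy: what follows is electronic energy at B3LYP-D3(BJ)/def2-SVP in the gas phase wherever nothing else is named, with each barrier counted from the minimum at the reactant end of the path.

Take the shifts before the barriers themselves. For the dispersion term, the calculation gives a plain reply: at B3LYP-D3(BJ)/def2-SVP, in electronic energy, the D3(BJ) dispersion term moves the barrier, counted from the minimum at the reactant end of the path, by 0.4 kcal/mol, which counts as about the same. For the other change of level, set against B3LYP-D3(BJ)/def2-SVP, M06-2X/def2-TZVP//B3LYP-D3(BJ)/def2-SVP raises the barrier, counted from the minimum at the reactant end of the path, by 1.6 kcal/mol, both in electronic energy in the gas phase.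

Now the barriers, level by level: keeping the structures of the saddle point and of the minima on both sides as B3LYP-D3(BJ)/def2-SVP gave them, the barrier in electronic energy above the minimum at the reactant end of the path in the gas phase is 60.1 kcal/mol at B3LYP-D3(BJ)/def2-SVP, 59.7 kcal/mol at B3LYP/def2-SVP and 61.7 kcal/mol at M06-2X/def2-TZVP.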